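What could the forecaster see? Only the drawn molecules, the bonds that change, and the question. No energy, no length, no bond order. I start from the same place.

The whole step is `C[CH:7]=[CH2:9].N[NH:2][CH:3]=O>>C[CH:7]([CH2:9][CH:3]=O)[NH:2]N`. Partner A is `N[NH:2][CH:3]=O`, which bears N2 and C3, and partner B is `[CH2:9]=[CH:7]C`, which bears C7 and C9. I read the drawing. C9-C3 forms. C7-N2 forms. N2-C3 breaks. The alkene slips in between the nitrogen and the formyl carbon. The reacting atoms C7, C9, C3 and N2 close a ring of four atoms at the saddle point. C7 carries the methyl group. N2 carries the amino group. C3 keeps its oxygen.

Now the forecaster's line of thought. The forecaster reasoned that a four-centre exchange should be costly, because the orbitals of the alkene and of the breaking bond could overlap only poorly. The forecaster argued that the amide-type bond would be stiffened by delocalisation of the nitrogen lone pair into the carbonyl group. The forecaster thought that cutting it without a catalyst should demand a great deal of energy, and that the new carbon-carbon bond would repay little of it near the top. The forecaster judged that the methyl group and the amino group might help somewhat, but that they could not rescue the geometry. On geometry, the forecaster expected the small ring to force the new and the breaking bonds into similar, stretched lengths. The forecaster assumed that the amide-type bond would have to be substantially broken before the new bonds gained strength. With an overall change expected to be roughly thermoneutral, the saddle point should then be central.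

I go to the calculation, geometry before energy. I take the forming bond to nitrogen. The optimised saddle point has a C7-N2 distance of 2.02 Å at the transition state. The forecast of 2.00 Å for C7-N2 came out 0.02 Å too short, which counts as a hit.

Next the breaking bond. It starts from an N2-C3 distance of 1.36 Å at the reactant end of the path, and the saddle point shows an N2-C3 distance of 1.55 Å at the transition state. For this bond, the forecast of 1.90 Å for N2-C3 came out 0.35 Å too long.

How far have the bonds come? A convention is needed here: the bond orders are of Wiberg's kind, in the IAO basis and the charges are IAO charges, at B3LYP-D3(BJ)/def2-SVP. C9-C3 stands at 52% of its change in bond order at the transition state. C7-N2 stands at 39% of its change in bond order, and N2-C3 stands at 35% of its change in bond order. The forecaster's guess that the amide-type bond would be substantially broken before the new bonds gained strength does not hold. On average the three forming and breaking bonds stand at 42% of their change in bond order. On where the saddle point lies, the blind forecast that the transition state would be central holds: this is a central transition state.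

Which partner pays for reaching this shape? I need energies now. The convention: what follows is electronic energy at ωB97M-V/def2-TZVP on geometries from B3LYP-D3(BJ)/def2-SVP in the gas phase wherever nothing else is named, with each barrier counted from the complex of the two partners. The 34.1 kcal/mol of electronic energy to distort partner A, the 13.0 kcal/mol of electronic energy to distort partner B and the electronic interaction energy of 1.4 kcal/mol between them add up to the barrier of 48.5 kcal/mol in electronic energy above the separated molecules at B3LYP-D3(BJ)/def2-SVP in the gas phase.

What does the whole step return? Between its ends I find a reaction energy in electronic energy between the minima at the two ends of the path at ωB97M-V/def2-TZVP//B3LYP-D3(BJ)/def2-SVP in the gas phase that comes to -1.5 kcal/mol.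

That leaves the height of the climb. The computed answer is a barrier of 56.1 kcal/mol in electronic energy above the complex of the two partners at ωB97M-V/def2-TZVP//B3LYP-D3(BJ)/def2-SVP in the gas phase. As to this height, the blind forecast of 56.0 kcal/mol for the barrier in electronic energy above the complex of the two partners at ωB97M-V/def2-TZVP//B3LYP-D3(BJ)/def2-SVP in the gas phase came out 0.1 kcal/mol too low, which counts as a hit.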